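Bonds to make in `CC[C:4](C)=[N+:6]=[N-:9].C[C:7]#[C:3]C1OCCO1>>CC[C@:4]1(C)[N:6]=[N:9][C:3](C2OCCO2)=[C:7]1C`: C4-C7 and N9-C3. Bonds to break outright: none, as drawn. The step drawn here, read from left to right, is a 1,3-dipolar cycloaddition of a diazo compound to an alkyne. In the diazo compound, C4 is double-bonded to N6 and N6 to N9, with a formal plus on N6 and a formal minus on N9. C4 bears a methyl group and an ethyl group and no hydrogen. In the alkyne, C7 bears a methyl group, and C3 bears a saturated five-membered ring with two oxygens, attached through the ring carbon between those oxygens. C4-N6 drops to a single bond. C7-C3 is triple in the alkyne and double in the product. New in the product is a five-membered ring of C4, N6, N9, C3 and C7, with no formal charges left; C4 is now a drawn stereocentre bearing methyl, ethyl, N6 and C7, and N9 is bonded to C3, which keeps its oxygen ring. On geometries from B3LYP-D3(BJ)/def2-SVP throughout: electronic energies in the gas phase, with barriers from the complex of the two partners. At M06-2X/def2-TZVP this step's barrier is 18.6 kcal/mol, at ωB97M-V/def2-TZVP 17.2 kcal/mol: a move by -1.4 kcal/mol. Computed alike, 54 steps of its class show a median move of -1.5 kcal/mol; the middle eight tenths reach from -2.1 kcal/mol to -1.1 kcal/mol: this step lies inside that span. The barrier at ωB97M-V/def2-TZVP of a next step computed alike is estimated by its barrier at M06-2X/def2-TZVP with the class's median added, give or take 0.6 kcal/mol: eight of ten or more of the counted steps lay inside. This step's own barriers, 18.6 kcal/mol at M06-2X/def2-TZVP and 17.2 kcal/mol at ωB97M-V/def2-TZVP, differ by 1.4 kcal/mol; the class's median added gives a sum of 17.1 kcal/mol, 0.1 kcal/mol away: within the allowance. This step is itself among the 54 steps counted.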